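Reading the drawing first: `CC(=O)N(Cc1ccccc1)C[C@@H]1[C@@H](O)[C@H](O)C[N@+:1]1([CH2:8][CH:5]=[CH2:2])[O-:4]>>[CH2:2]([CH:5]=[CH2:8])[O:4][N:1]1[C@@H]([C@H]([C@@H](C1)O)O)CN(C(C)=O)Cc1ccccc1`. N1 is the nitrogen of a five-membered ring and bears a formal plus charge. Besides its two ring carbons, N1 carries O4, with a formal minus charge, and an allyl group, joined through its methylene carbon C8, with the double bond between C5 and C2. One ring neighbour of N1 is a methylene. The other is a carbon bearing a side chain: a methylene on an amide nitrogen that has acetyl and benzyl groups. The two remaining ring carbons each carry a hydroxyl group.

In kind, the step is a [2,3]-sigmatropic shift of an N-allyl amine oxide.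

In the product O4 is bonded to C2 and N1 is no longer bonded to C8. So the C2-O4 bond forms and the C8-N1 bond breaks. C5-C8 rises to a double bond, and C2-C5 drops to a single bond.

How long are the two reacting bonds at the saddle point? The link between the ring nitrogen and the allyl group shows C8-N1 at 1.50 Å at the reactant end of the path. The saddle point shows 1.84 Å for C2-O4 and 1.99 Å for C8-N1 in the transition state. The new bond shows C2-O4 measuring 1.43 Å at the product end of the path.

How much bond is there in each at the transition state? Here Wiberg bond orders stem from GFN2-xTB. The optimised structure shows a C2-O4 bond order of 0.52 at the transition state and a C8-N1 bond order of 0.34. And what of the two bonds in the allyl chain? The calculation yields a C5-C8 bond order of 1.52 and a C2-C5 bond order of 1.35.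

How high is the saddle point? For what follows, the scale is gas-phase electronic energy, from the minimum at the start of the path, unless noted. Both energies and geometries were taken from OrbMol v2, a neural network potential. The climb comes out as a 28.2 kcal/mol barrier. The path was followed from a single starting conformer.

And the product? In the calculation, the step has a reaction energy of -4.0 kcal/mol, between the two end minima. The potential was built to copy ωB97M-V in def2-TZVPD. One shift fitted to DFT on like steps lowered the energy of the saddle point by three tenths of a kcal/mol.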